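Look at the two azides as drawn, `C[Si](C)(C)[N:1]=[N+:8]=[N-:7]` and `N#Cc1ccc([N:1]=[N+:8]=[N-:7])cc1`. What sits on the reacting atoms? Each azide meets the same partner, `C/[CH:6]=[CH:5]/C=O`, where C5 carries the aldehyde group and C6 carries the methyl group. N1 closes onto C5 and N7 closes onto C6, so two bonds form, and the reacting atoms make a ring of five atoms at a transition state in which the aldehyde carbonyl is s-trans to the reacting double bond. What has been changed? Only the group on N1: trimethylsilyl in one member, 4-cyanophenyl in the other. The change sits directly on an atom that gains a bond, and in the second member the cyano group stands further off, para on the ring.

What would you expect from the structures alone? The forecaster reasoned that the filled orbital of the azide would feed the empty orbital of the conjugated aldehyde. It reasoned that anything pulling density off the azide nitrogens would make the dipole sluggish. The forecaster argued that the 4-cyanophenyl group would do just that, and that bending the azide would sacrifice conjugation. It expected the trimethylsilyl group to leave the nitrogens electron-rich and the dipole easy to distort. The forecaster concluded that the trimethylsilyl member would have the lower barrier, and it guessed a size for the gap.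

Now the barriers. Barriers are counted from the separated molecules; unless something else is named they are given in electronic energy, in the gas phase, at ωB97M-V/def2-TZVP//B3LYP-D3(BJ)/def2-SVP. The blind forecast that the trimethylsilyl member would have the lower barrier does not hold: the barrier in electronic energy above the separated molecules at ωB97M-V/def2-TZVP//B3LYP-D3(BJ)/def2-SVP in the gas phase for the trimethylsilyl member, 21.0 kcal/mol, is higher than that for the 4-cyanophenyl member, 19.5 kcal/mol. As for the size of the gap, the blind forecast of 3.0 kcal/mol for the gap by which the trimethylsilyl member would lie below the other, both barriers taken in electronic energy above the separated molecules at ωB97M-V/def2-TZVP//B3LYP-D3(BJ)/def2-SVP in the gas phase, came out 4.5 kcal/mol too large. Going from one azide to the other, the calculation finds that the barrier in electronic energy above the separated molecules at ωB97M-V/def2-TZVP//B3LYP-D3(BJ)/def2-SVP in the gas phase of the 4-cyanophenyl member lies 1.5 kcal/mol below that of the trimethylsilyl member.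

What do you see at the two transition states? Ask about N1-C5, the bond on the atom with the changed group, and then about N7-C6. Bond orders are Wiberg bond orders in the IAO basis, at B3LYP-D3(BJ)/def2-SVP. Across the pair, the two members are about the same in the mean share of their change in bond order that the two forming bonds have made, the share of its change in bond order that N1-C5 has made, the share of its change in bond order that N7-C6 has made and the synchronicity, all at the transition state.

Where does the step end? You reach `C[C@@H]1N=NN([Si](C)(C)C)[C@H]1C=O` in one member and `C[C@H]1N=NN(c2ccc(C#N)cc2)[C@@H]1C=O` in the other, each with a ring of five atoms. For the energy of that step, the reaction energy in electronic energy between the separate, relaxed molecules of the two sides at ωB97M-V/def2-TZVP//B3LYP-D3(BJ)/def2-SVP in the gas phase for the trimethylsilyl member, -20.7 kcal/mol, is higher than that for the 4-cyanophenyl member, -27.3 kcal/mol.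

What happens when you read the barriers at the level that gave the geometries? The barrier in electronic energy above the separated molecules at B3LYP-D3(BJ)/def2-SVP in the gas phase for the 4-cyanophenyl member, 12.7 kcal/mol, is lower than that for the trimethylsilyl member, 14.1 kcal/mol.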